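The ethyl group of `[CH3:6][CH2:5][O:8][C@@H](C)C=O` sits on the ether oxygen O8. C5 is its methylene carbon, bound to O8, to C6, to H5 and to a second hydrogen, and C6 is its methyl carbon, bearing three hydrogens. On its other side O8 is bound to a stereogenic carbon that carries a hydrogen, a methyl group and a formyl group. The step as drawn is `C[C@@H](C=O)[O:8][CH2:5][CH3:6]>>C[C@@H](C=O)[O+:8]=[CH-:5].[CH4:6]`. Its class: steps of two public data sets, computed anew, in which bonds between the same elements form, break and change their order in the same pattern. One molecule gives two, and the four named atoms taking part are C5, C6, O8 and H5. Four bonds change among them. H5 passes from C5 to C6: the C5-H5 bond breaks and the C6-H5 bond forms. The C6-C5 bond breaks in the same step, which cuts the methyl carbon away from the rest of the ethyl group. C5-O8 rises to a double bond. At the saddle point C5, C6 and H5 form a three-membered ring, and C5-O8 lies outside it. The stereogenic carbon, its methyl group and the formyl group carry none of the bonds that change: the formyl group keeps its carbon-oxygen double bond, and the stereocentre is drawn with the same configuration on both sides. The new species are `[CH4:6]`, in which C6 bears four hydrogens, and `[CH-:5]=[O+:8][C@@H](C)C=O`, in which C5 retains one hydrogen and bears a formal negative charge, while O8 bears a formal positive charge. On geometries from B3LYP-D3(BJ)/def2-SVP throughout: electronic energies in the gas phase, with barriers from the minimum at the reactant end of the path. This step's barrier is 84.1 kcal/mol at B3LYP/def2-SVP and 84.3 kcal/mol at B3LYP-D3(BJ)/def2-SVP: it moves by +0.2 kcal/mol. Eight of ten of the 223 steps of its class computed alike show a move between -0.6 kcal/mol and +0.2 kcal/mol, with a median of -0.3 kcal/mol: this step lies at the upper edge of that span. The class's median move, -0.3 kcal/mol, is small: what counts on a next step of this class computed alike is the allowance: the barrier at B3LYP/def2-SVP with the median added came within 0.5 kcal/mol of the barrier at B3LYP-D3(BJ)/def2-SVP in eight of ten or more of these steps. For this step too the sum came within the allowance: 83.8 kcal/mol, 0.5 kcal/mol from its barrier at B3LYP-D3(BJ)/def2-SVP; without the median added the miss is 0.2 kcal/mol; this step is itself among the 223 steps counted.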